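Start with the groups that sit on the reacting atoms in `C/[N:7]=[CH:8]/[CH:4]=[C:2](/CC#N)[CH3:5]>>C[NH:7]/[CH:8]=[CH:4]\[C:2](CC#N)=[CH2:5]`. The step drawn here, read from left to right, is a [1,5] sigmatropic shift of hydrogen from a methyl group, cis to the imine carbon and facing the lone pair of nitrogen, to the nitrogen of a 1-azadiene, giving a dienamine. What does the reactant carry? Its nitrogen, N7, bears a methyl group of its own and is double-bonded to C8, a carbon with one hydrogen. C8 is joined to C4, also a carbon with one hydrogen, and C4 is double-bonded to C2. C2 carries two groups: the cyanomethyl chain and the methyl carbon C5, which holds H5. Which bonds change? H5-C5 breaks and H5-N7 forms. C5-C2 rises to a double bond, C4-C8 rises to a double bond, C2-C4 drops to a single bond, and C8-N7 drops to a single bond. What is new in the product? N7 now bears the former H5 beside its methyl group, and C5 is a methylene end on C2. The class here is one where one molecule passes through the saddle point; the barriers stand above the reactant at its lowest located minimum, and B3LYP-D3(BJ)/def2-SVP supplied energies, geometries and harmonic frequencies, for an ideal gas at 298.15 K and 1 atm. To the electronic barrier are added the changes in zero-point energy and thermal enthalpy and the entropy term, which is minus the temperature times the change in entropy. On this step a correction of -2.4 kcal/mol links the electronic barrier, 26.8 kcal/mol, to the barrier in free energy, 24.4 kcal/mol. A median correction of -1.8 kcal/mol comes from 193 counted steps of the class; the range -2.2 kcal/mol to -1.2 kcal/mol covers four of five; the step told here lies under that range. On a further step of the class take 1.8 kcal/mol off the electronic barrier and keep a margin of 0.6 kcal/mol: that held in at least four of five counted steps. What the median correction gives here, 25.0 kcal/mol, misses the computed 24.4 kcal/mol by 0.6 kcal/mol: inside the margin; the margin is the longer of that range's two sides from the median, so a step beyond the end nearer the median can still lie inside it.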